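`Fc1cc(F)cc([C+]([CH:7]=[CH2:1])[CH:5]=[CH2:2])c1>>Fc1cc(F)cc(C2=[CH:5][CH2:2][CH2:1][CH+:7]2)c1`

`c1cc([C+]([CH:7]=[CH2:1])[CH:5]=[CH2:2])co1>>c1cc(C2=[CH:5][CH2:2][CH2:1][CH+:7]2)co1`

The two reactions drawn here belong to one class: read from left to right, each is a 4 pi electrocyclic ring closure of a pentadienyl cation.

Both reactions share one five-carbon chain: a formally cationic central carbon carries two vinyl groups, one made of C7 and its methylene end C1, the other of C5 and its methylene end C2. In each reaction one new bond forms, C1-C2, between the two methylene ends, and no bond breaks. C1-C7 drops to a single bond, and C5-C2 drops to a single bond. The chain thereby closes to a five-membered ring of C1, C2, C5, C7 and the former central carbon. The one group that is changed is the ring substituent on that central carbon, which is bonded to C5 and C7; the substituent stands further off from C1 and C2, and no bond to it forms or breaks. In the 3,5-difluorophenyl member it is a benzene ring with a fluorine atom on each of the two positions meta to the point of attachment. In the 3-furyl member it is a furan ring, joined through a carbon with one ring carbon between it and the oxygen. Each product is a five-membered ring cation that keeps this substituent: a double bond joins the substituted ring carbon to C5, C1 and C2 are methylene carbons, and C7 is the formally cationic carbon.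

A barrier means, for both members, the height above the reactant at its lowest located minimum; two barriers that lie 1.0 kcal/mol or less apart count as too close to call; the geometries come from the gas phase for both media; all barriers here are electronic energies from one level, B3LYP-D3(BJ)/def2-SVP.

The 3,5-difluorophenyl member comes to a barrier of 12.1 kcal/mol in the gas phase, the 3-furyl member to one of 16.1 kcal/mol; the gap is 4.0 kcal/mol, and the lower barrier is the 3,5-difluorophenyl member's.

In a conductor-like polarizable continuum model of acetonitrile, the 3,5-difluorophenyl member has a barrier of 7.6 kcal/mol and the 3-furyl member one of 12.5 kcal/mol; the 3,5-difluorophenyl member's is the lower by 4.9 kcal/mol.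

From the gas phase to the conductor-like model of acetonitrile the 3,5-difluorophenyl member's barrier moves by -4.5 kcal/mol and the 3-furyl member's by -3.6 kcal/mol; the gap between the two, counted as the 3-furyl member's barrier less the 3,5-difluorophenyl member's, changes from +4.0 kcal/mol to +4.9 kcal/mol, by 0.9 kcal/mol.

Across 48 counted pairs of 35 reactions in this class, a barrier's move has a median size of 2.8 kcal/mol, a gap's move one of 1.4 kcal/mol, and eight of ten gaps move by no more than 2.2 kcal/mol; taken over the 43 pairs whose gap is called in the gas phase: the same order in the conductor-like model of acetonitrile in 38, the other order in none, too close to call in 5; this pair is one of those counted.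

As for a further pair of this class, the gap in the conductor-like model of acetonitrile is usually found within 2.2 kcal/mol of the gap in the gas phase; against a gap's 1.4 kcal/mol, a barrier's own median move is 2.8 kcal/mol: twice as much or more; none of these numbers says how accurate the continuum model is.

This pair's gap moves by 0.9 kcal/mol, within the allowance of 2.2 kcal/mol; the 3,5-difluorophenyl member has the lower barrier in the gas phase and in the conductor-like model of acetonitrile alike: the order holds.

How often such an estimate holds was counted on some computed cases of the class; for further cases it may hold less often.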